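What happens to the bonds in `CC[C:5]1=[CH:3][CH2:9][N:6]=[N:8][C@@H:4]1c1ccccc1>>CC/[C:5]([CH:3]=[CH2:9])=[CH:4]/c1ccccc1.[N:6]#[N:8]`, and how high is the barrier of this step?

Two bonds have to be broken, C9-N6 and C4-N8, and no bond has to be made between atoms that are unconnected in `CC[C:5]1=[CH:3][CH2:9][N:6]=[N:8][C@@H:4]1c1ccccc1`. What has to be made is extra bond order on links already there: C9-C3 rises to a double bond, C5-C4 rises to a double bond and N8-N6 rises to a triple bond, while C3-C5 drops to a single bond.

Reading round the ring places each of these changes. C5 carries the ethyl group and is doubly bonded to C3. C3 is joined to the methylene carbon C9, and C9 is joined to N6. N6 is doubly bonded to N8. N8 is joined to C4, which carries the phenyl group and one hydrogen and closes the ring back to C5. The ring therefore has six atoms and six bonds, and every one of those six bonds stands in the list above.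

Each nitrogen holds exactly one bond to carbon, so breaking those two leaves N6 and N8 bonded only to each other, and the pair departs as `N#N`. The four carbons C9, C3, C5 and C4 stay linked in an open chain. Its double bonds lie at the two ends of the chain, with the single bond C3-C5 between them, and that chain is the diene `[CH2:9]=[CH:3]/[C:5](=[CH:4]\c1ccccc1)CC`. The ethyl group stays on C5 and the phenyl group stays on C4. C4 is a stereocentre in the ring and is a stereocentre no longer in the diene.

The structures say which bonds change; the height of the barrier takes a calculation.

Energies are electronic, at B3LYP-D3(BJ)/def2-SVP; the barrier is counted from the minimum at the reactant end of the path; each number in a solvent rests on single points at the gas-phase geometries and is set against the gas phase; 0.5 kcal/mol or less counts as about the same.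

For the departure of dinitrogen from the ring, the calculation finds a barrier of 10.3 kcal/mol in the gas phase.

In acetonitrile the conductor-like model raises the barrier by 2.4 kcal/mol and SMD raises it by 2.9 kcal/mol.

In toluene the conductor-like model raises the barrier by 1.3 kcal/mol and SMD raises it by 1.4 kcal/mol.

Of the two solvents in the conductor-like model, acetonitrile gives the higher barrier, by 1.1 kcal/mol.

Charges are IAO charges.

The labelled atoms are the ring atoms C3, C4, C5, C9, N6 and N8 as drawn, and the bonds that change at them are C9-N6 and C4-N8, which break, C9-C3 and C5-C4, which rise to double bonds, N8-N6, which rises to a triple bond, and C3-C5, which drops to a single bond.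

The labelled atoms bear about as much charge, whatever its sign, at the transition state as at the reactant end of the path.

Of every 100 steps computed alike whose labelled atoms bear about as much charge, signs aside, at the transition state, acetonitrile in the conductor-like model lowers the barrier in 46, leaves it about the same in 36 and raises it in 18: this step is one of the 18 with the higher barrier; in SMD acetonitrile raises this step's barrier.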